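Which bonds change when this nitrone adds to this imine, and what margin do I keep on a further step of its class?

Let us take the groups at the reacting atoms in `CC[N+:4](=[CH2:5])[O-:9].N#CC[N:8]=[CH2:2]>>CC[N:4]1[CH2:5][CH2:2][N:8](CC#N)[O:9]1`: an ethyl group sits on N4 and a cyanomethyl group on N8, while C5 and C2 each carry two hydrogens and no further group.

The step drawn here, read from left to right, is a 1,3-dipolar cycloaddition of a nitrone to an imine.

This way round is one of two ways in which these two partners could add; calculation alone does not settle which way such partners take in an experiment.

On the left, `[CH2:5]=[N+:4]([O-:9])CC` is the nitrone: N4 has a double bond to the methylene carbon C5 and a single bond to O9, with a formal positive charge on N4 and a formal negative charge on O9. Its partner `[CH2:2]=[N:8]CC#N` is the imine: N8 has a double bond to the methylene carbon C2. On the right stands `CC[N:4]1[CH2:5][CH2:2][N:8](CC#N)[O:9]1`, one molecule with a ring of five atoms, running N4, C5, C2, N8, O9 and back to N4. Two new bonds appear there: C5-C2 forms between the two methylene carbons, and O9-N8 forms between the oxygen of the nitrone and the nitrogen of the imine. No bond breaks as drawn. C5-N4 drops to a single bond, and C2-N8 drops to a single bond. The product carries no formal charge.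

One set of geometries, optimised at B3LYP-D3(BJ)/def2-SVP, serves both levels; a reaction energy is the difference between the separate, relaxed molecules of the two sides; all energies are electronic energies in the gas phase.

At B3LYP/def2-SVP this step's reaction energy is 4.8 kcal/mol; at B3LYP-D3(BJ)/def2-SVP it is -1.0 kcal/mol: the reaction energy shifts by -5.8 kcal/mol; so the reaction energy changes sign with the level.

For this class (73 counted steps), the median shift is -7.5 kcal/mol, with eight of ten between -8.5 kcal/mol and -6.2 kcal/mol; not among those counted, this step lies over that span.

For a further step of this class, take 7.5 kcal/mol off its reaction energy at B3LYP/def2-SVP to estimate the one at B3LYP-D3(BJ)/def2-SVP; 1.3 kcal/mol is the margin, that span's farthest reach from its median; that margin is on the change of level alone.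

For this step the rule yields 4.8 kcal/mol less 7.5 kcal/mol, that is -2.7 kcal/mol; the calculation at B3LYP-D3(BJ)/def2-SVP has -1.0 kcal/mol, 1.7 kcal/mol away, outside the margin.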